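Start with what is on the page. `c1ccc([N+:6](=[CH2:3])[O-:9])cc1` has a phenyl ring on N6, and N6 carries the formal positive charge. N6 also holds O9, with the formal negative charge, and C3, a methylene end joined to N6 by a double bond. `CC(=O)[C:1](C)=[CH2:5]` has a second methylene end, C5, double-bonded to C1. C1 bears a methyl group and an acetyl group, while C5 carries hydrogens alone.

Drawn in full, the step is `c1ccc([N+:6](=[CH2:3])[O-:9])cc1.CC(=O)[C:1](C)=[CH2:5]>>CC(=O)[C@@:1]1(C)[O:9][N:6](c2ccccc2)[CH2:3][CH2:5]1`.

As drawn, from left to right, this step is a 1,3-dipolar cycloaddition of a nitrone to an alkene.

Two bonds form: C3-C5 joins the two methylene ends, and O9-C1 joins the oxygen to the carbon with the methyl and acetyl groups. C3-N6 drops to a single bond, and C5-C1 drops to a single bond. The product has a five-membered ring made of C1, O9, N6, C3 and C5. In that ring N6 is bonded to O9, C3 and the phenyl ring, and C1 is bonded to O9, C5, the methyl group and the acetyl group. The path followed here is the exo one, s-cis at the acetyl carbonyl on C1.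

Two conventions come next. The setting, unless another is named: electronic energy, B3LYP-D3(BJ)/def2-SVP, the gas phase, with a barrier measured from the complex of the two partners. By bond order is meant the Wiberg bond order in the IAO basis.

Take C3 with C5 and O9 with C1 as the pairs to watch. At 3% of the stretch of the path in which the bonds change, the electronic energy at B3LYP-D3(BJ)/def2-SVP in the gas phase is 3.0 kcal/mol above the complex of the two partners, with C3-C5 at 2.64 Å (bond order 0.09), O9-C1 at 2.62 Å (0.05).

Where on the path does the transition state lie? The transition state is reached at 37% of the stretch of the path in which the bonds change. Read C3-C5 and O9-C1 there: at 37% of the stretch of the path in which the bonds change, the electronic energy at B3LYP-D3(BJ)/def2-SVP in the gas phase is 7.8 kcal/mol above the complex of the two partners, with C3-C5 at 2.09 Å (bond order 0.43), O9-C1 at 2.37 Å (0.21).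

The step has a barrier that comes to 7.8 kcal/mol above the complex of the two partners, in electronic energy at B3LYP-D3(BJ)/def2-SVP in the gas phase. Beside it stands a barrier that comes to 12.6 kcal/mol above the complex of the two partners, in electronic energy at ωB97M-V/def2-TZVP//B3LYP-D3(BJ)/def2-SVP in the gas phase.

Which of the two new bonds has come further at the transition state? At the transition state, O9-C1 is less advanced than C3-C5. And how far have C3-C5 and O9-C1 come on average? The two forming bonds have made 32% of their change in bond order at the transition state, on average: by that measure (under 40% early, over 60% late) it is early; where it lies on the way, in per cent of the stretch, is another measure.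

The path runs in one stage. Do the two new bonds change together or one after the other? Along the path O9-C1 lags behind C3-C5. Where does each of C3-C5 and O9-C1 reach the middle of its change? C3-C5 reaches half of its change at 41% of the stretch of the path in which the bonds change, and O9-C1 reaches half of its change at 66% of that stretch.

At 37% of the stretch of the path in which the bonds change, the path is not yet at its end: the energy there lies 34.0 kcal/mol above the minimum at the product end of the path. The step has a reaction energy that comes to -26.2 kcal/mol between the minima at the two ends of the path, in electronic energy at B3LYP-D3(BJ)/def2-SVP in the gas phase.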